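What happens in this step, and how high is its barrier?

Look at the groups on and next to the reacting atoms in the drawing: `C[C:2]([CH3:9])=[C:7](C)[CH-:1][N+:5]#[C:10]C1CC1>>C[C:2](=[CH2:9])/[C:7](C)=[CH:1]\[N:5]=[CH:10]\C1CC1`. C10 carries a cyclopropyl group and is bound to N5. C9 is a methyl carbon on C2, and C2 carries another methyl group. C7 carries a methyl group and stands between C2 and C1.

The step drawn here, read from left to right, is a [1,6] shift of hydrogen from a methyl group, cis to the dipole on the far carbon of the vinyl group, to the nitrile carbon of a C-vinyl nitrile ylide, giving a 2-azatriene.

The ylide has a formal negative charge on C1, which bears one hydrogen, and a formal positive charge on N5. H9 sits on C9 in the ylide and on C10 in the product. The H9-C9 bond breaks, and the H9-C10 bond forms. C9-C2 rises to a double bond, which leaves C9 as a methylene end. C2-C7 drops to a single bond, and C7-C1 rises to a double bond. The triple bond between the nitrile carbon and nitrogen in the ylide is drawn as a double bond in the product, and that product carries no formal charges. C10 now bears the former H9 beside its cyclopropyl group.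

Each barrier stands above the reactant at its lowest located minimum; the barriers told here are electronic energies, all at B3LYP-D3(BJ)/def2-SVP; the structures are the gas-phase ones throughout, and a solvent model is laid on them in single-point calculations. From the gas phase to a conductor-like polarizable continuum model of acetonitrile this step's barrier goes from 11.7 kcal/mol to 13.1 kcal/mol; that makes a shift of +1.4 kcal/mol. With 166 steps of this class counted, the median shift of the barrier is +1.2 kcal/mol; eight of ten lie between +0.8 kcal/mol and +1.5 kcal/mol; this step does not belong to those counted and lies within that span. As for a further step of this class, to get the barrier in the conductor-like model of acetonitrile, add 1.2 kcal/mol to the one in the gas phase; the margin on that is 0.4 kcal/mol (so far does the span reach from its median); the margin is as wide as the shift scatters in the class and says nothing of a model's accuracy. Worked through for this step, 11.7 kcal/mol plus 1.2 kcal/mol equals 12.9 kcal/mol; the barrier computed in the conductor-like model of acetonitrile is 13.1 kcal/mol, and that leaves 0.2 kcal/mol, inside the margin; without the 1.2 kcal/mol of the rule the gap is 1.4 kcal/mol.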